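Notes to self on the blind-forecast check for this cycloaddition. What the forecaster could see: the two drawn structures, the list of bonds that change, the level and the medium. What it could see nothing of: any number of the calculation.

The reaction is `C[C-:1]=[N+:5]=[CH2:4].N[C:3]#[CH:2]>>C[C:1]1=[N:5][CH2:4][CH:2]=[C:3]1N`. To fix names, partner A is `[CH2:4]=[N+:5]=[C-:1]C`, which bears C1, C4 and N5, and partner B is `[CH:2]#[C:3]N`, which bears C2 and C3. Reading the drawing only: C1 carries a methyl group and the formal negative charge, N5 in the middle carries the formal positive charge, and C4 is a methylene end. In the other molecule C3 carries the amino group and C2 carries a hydrogen. Two new bonds are needed, C3-C1 forms and C4-C2 forms, and these close a ring of five atoms: C1, N5, C4, C2, C3. The triple bond C3-C2 is drawn as a double bond in the product, and the double bond C4-N5 as a single bond. C4 stays a methylene carbon in the ring.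

Now the forecast, in short. The forecaster reasoned that C1 should be the nucleophilic terminus, since the formal negative charge is drawn there and the methyl group would add to it. It reasoned that the amino group would push its lone pair into the triple bond, so that C2 should be the electron-rich carbon and C3 the electrophilic one. The forecaster concluded that C1 and C3 would be the matched pair, and that C3-C1 should therefore be the shorter contact at the saddle point. The forecaster thought that C4-C2 would pair a weaker donor with an electron-rich carbon, so that this contact should stay long. On the energy side, the forecaster held that a dipole of this type should react with a low barrier, set by the cost of bending it. It reasoned that the amino group would take away the best acceptor-type stabilisation, so the barrier should sit somewhat above the smallest values for this dipole. The forecaster assumed that the reaction would release a lot of energy, and it inferred that the saddle point should therefore look like the reactants.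

Then the calculation, geometry before energy. As for the course of the reaction, the path runs in one stage. The located saddle point has C3-C1 at 2.44 Å and C4-C2 at 2.50 Å at the transition state. For reference, the finished ring shows a C3-C1 distance of 1.49 Å at the product end of the path and a C4-C2 distance of 1.50 Å. A convention before the next numbers: the charges are IAO charges and the bond orders are of Wiberg's kind, in the IAO basis, at B3LYP-D3(BJ)/def2-SVP. With that fixed, the bond order of C3-C1 at the transition state, 0.20, and that of C4-C2, 0.20, are about the same. Expressed as progress, on average the two forming bonds stand at 19% of their change in bond order at the transition state. The polarity argument can be held against the charges: the calculation gives C1 with a charge of -0.07 e at the reactant end of the path and C2 with a charge of -0.35 e.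

For the energies, barriers are counted from the complex of the two partners; unless something else is named they are given in electronic energy, in the gas phase, at ωB97M-V/def2-TZVP//B3LYP-D3(BJ)/def2-SVP. The calculation gives a 14.8 kcal/mol barrier in electronic energy above the complex of the two partners at ωB97M-V/def2-TZVP//B3LYP-D3(BJ)/def2-SVP in the gas phase. Checking the functionals against each other, the same saddle point gives a barrier in electronic energy above the complex of the two partners in the gas phase of 14.2 kcal/mol at B3LYP-D3(BJ)/def2-SVP, 14.8 kcal/mol at M06-2X/def2-TZVP and 14.8 kcal/mol at ωB97M-V/def2-TZVP. The whole step comes with a reaction energy of -94.1 kcal/mol in electronic energy between the minima at the two ends of the path at ωB97M-V/def2-TZVP//B3LYP-D3(BJ)/def2-SVP in the gas phase. On the bending cost, the electronic distortion energy of partner A at B3LYP-D3(BJ)/def2-SVP in the gas phase, 9.7 kcal/mol, is larger than that of partner B, 7.0 kcal/mol. Set against these stands an electronic interaction energy of -10.6 kcal/mol between the two distorted partners at the transition state at B3LYP-D3(BJ)/def2-SVP in the gas phase.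

Verdicts, item by item. On the height: the blind forecast of 12.0 kcal/mol for the barrier in electronic energy above the complex of the two partners at ωB97M-V/def2-TZVP//B3LYP-D3(BJ)/def2-SVP in the gas phase came out 2.8 kcal/mol too low. On the contact at the methyl-bearing carbon: the blind forecast of 2.15 Å for C3-C1 at the transition state came out 0.29 Å too short. On the contact at the methylene end: the forecast of 2.55 Å for C4-C2 came out 0.05 Å too long, which counts as a hit. On where the saddle point sits along the path: the blind forecast that the transition state would be early holds: the saddle point is early.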